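`CNC(=O)[C@H]1C[C@@:5]2(C)[N:4]=[CH:8][C@@H:6]1[N:7]=[N:1]2>>CNC(=O)[C@H]1C[C:5](C)=[N:4][CH:8]=[CH:6]1.[N:7]#[N:1]`

`C[C@:5]12C[C@H](C3CC3)[C@H:6]([CH:8]=[N:4]1)[N:7]=[N:1]2>>C[C:5]1=[N:4][CH:8]=[CH:6][C@@H](C2CC2)C1.[N:7]#[N:1]`

One class holds both reactions shown: taken from left to right as drawn, either one is a retro-Diels-Alder loss of dinitrogen from the bridged adduct of an azine and an alkene or allene.

One group separates the two reactions: the methylcarbamoyl member carries a methylcarbamoyl group where the cyclopropyl member carries a cyclopropyl group. On the left-hand side of each member stands one bridged bicyclic molecule, whose bridgehead atoms C5 and C6 are joined by three two-atom bridges: N1 and N7, doubly bonded to each other; N4 and C8, doubly bonded to each other; and a methylene carbon bonded to a methine carbon. On the right-hand side stand two molecules: dinitrogen, made of N1 and N7, and a six-membered ring that holds one nitrogen atom, N4. In both members C5-N1 and N7-C6 break. N1-N7 rises to a triple bond, C5-N4 rises to a double bond, C6-C8 rises to a double bond, and C8-N4 drops to a single bond. On the left-hand side the varied group stands on the methine carbon, which is bonded to C6, so the group sits next to an atom whose bonds change; the methylene carbon lies between it and C5. On the right-hand side the group stands on the ring carbon between C6 and that methylene carbon, again next to C6.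

A reaction energy is, for both members, the difference between the separate, relaxed molecules of the two sides, left-hand side subtracted from right-hand side; neither kind of energy has structures of its own: structures and harmonic frequencies are those of B3LYP-D3(BJ)/def2-SVP; lower means more negative or less positive, and a lower member is named only where the two differ by more than 1.0 kcal/mol; the reaction energies compared come from the single level B3LYP-D3(BJ)/def2-SVP, for the gas phase; the conditions behind a free energy are an ideal gas at 1 atm for each molecule, and 298.15 K; both reactions split one molecule into two; the entropy gained with the new free motion enters only the free energy, with a minus sign. The reaction energies in electronic energy are -33.6 kcal/mol (the methylcarbamoyl member) and -31.5 kcal/mol (the cyclopropyl member); the two differ by 2.1 kcal/mol, with the methylcarbamoyl member the lower. The methylcarbamoyl member's reaction energy in free energy amounts to -48.4 kcal/mol, the cyclopropyl member's to -46.3 kcal/mol: the methylcarbamoyl member is lower in reaction energy by 2.1 kcal/mol. On paper, the cyclopropyl member's reaction forwards and the methylcarbamoyl member's backwards add up to an exchange, whose energy is the cyclopropyl member's reaction energy less the methylcarbamoyl member's. On going from electronic energy to free energy the reaction energy of the methylcarbamoyl member shifts by -14.8 kcal/mol, the one of the cyclopropyl member by -14.8 kcal/mol; the difference is +2.1 kcal/mol both times: unchanged to the tenth. For 416 counted pairs from 385 reactions of the class, the median shift of a reaction energy is 15.3 kcal/mol in size, the median change of a difference 0.2 kcal/mol; eight in ten differences change by 0.4 kcal/mol or less; a lower member is named in electronic energy in 191 pairs; in free energy that member stays lower in 174, gives way in none, and the call is too close in 17; this pair was itself counted for the class. On a further pair from this class, estimate the difference in free energy by the one in electronic energy; eight times out of ten the two lie within 0.4 kcal/mol; in 174 of the 191 ranked pairs the lower member stays the same; one reaction energy alone shifts by 15.3 kcal/mol in the median, at least double the 0.2 kcal/mol of a difference; agreement between the two settings is counted; the accuracy of the harmonic treatment is a separate matter. In this pair the difference is the same to the tenth at both settings, within the rule's 0.4 kcal/mol; and the methylcarbamoyl member keeps the lower reaction energy from electronic energy to free energy.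

How often such an estimate holds was counted on some computed cases of the class; for further cases it may hold less often.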